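`C1C[C:5](=[O+:6][O-:9])C1.c1coc(C[NH2:7])c1`

What changes between the two sides of this step, and where does the step stand in its class?

C5 is a ring carbon flanked by two methylene groups, and N7 carries a methylene group that leads to a furan ring, as the reaction drawn shows: `C1C[C:5](=[O+:6][O-:9])C1.c1coc(C[NH2:7])c1>>c1coc(C[NH:7][C:5]2([O:6][OH:9])CCC2)c1`.

The step drawn here, read from left to right, is an addition of an N-H bond across a carbonyl oxide.

The carbonyl oxide `[O-:9][O+:6]=[C:5]1CCC1` is built on a four-membered ring of carbon atoms. Its C5 is double-bonded to O6, which bears a formal positive charge, and O6 is singly bonded to O9, which bears a formal negative charge. The amine `[NH2:7]Cc1ccco1` has two hydrogens on N7, one of them H7, and its methylene group is attached to the furan ring at the ring carbon next to the ring oxygen. The product is the single molecule `[OH:9][O:6][C:5]1([NH:7]Cc2ccco2)CCC1`. On the product side, two bonds are new: C5-N7 joins the two molecules, and O9-H7 completes a hydroperoxy group on C5. N7-H7 is gone, as H7 passes from N7 to O9. C5-O6 drops to a single bond. C5 now bears N7 and O6 beside its two ring neighbours, N7 bears one hydrogen, and neither O6 nor O9 carries a formal charge.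

A reaction energy is the difference between the separate, relaxed molecules of the two sides; the comparison is of electronic energies in the gas phase; one set of geometries, optimised at B3LYP-D3(BJ)/def2-SVP, serves both levels. For this step the calculation gives a reaction energy of -52.7 kcal/mol at M06-2X/def2-TZVP and of -51.7 kcal/mol at ωB97M-V/def2-TZVP, a shift of +1.0 kcal/mol. Among the 41 steps counted for this class, the shift has its median at +0.9 kcal/mol; +0.4 kcal/mol to +1.6 kcal/mol holds eight of ten; this step is among those counted and lies inside that span. As to a further step of the class, the estimate of the reaction energy at ωB97M-V/def2-TZVP is the value at M06-2X/def2-TZVP plus 0.9 kcal/mol, usually to within 0.7 kcal/mol, as far as that span reaches from the median; the margin tells how well the one level can stand in for the other in this class, not how accurate either is; the margin, 0.7 kcal/mol, is more than half of the median's 0.9 kcal/mol: the rule tells which way the reaction energy shifts rather than by how much. Worked on this step, -52.7 kcal/mol plus 0.9 kcal/mol makes -51.8 kcal/mol, against -51.7 kcal/mol at ωB97M-V/def2-TZVP; the difference, 0.1 kcal/mol, is inside the margin; the rule aside, 1.0 kcal/mol separates the value at M06-2X/def2-TZVP from the value at ωB97M-V/def2-TZVP.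

How often such an estimate holds was counted on some computed cases of the class; for further cases it may hold less often.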